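The question is how far along its path the saddle point of the step `CO[C:4]([C+:1](C(C)(C)C)[CH:5]=[CH2:8])=[CH2:6]>>CO[C:4]1=[C:1](C(C)(C)C)[CH+:5][CH2:8][CH2:6]1` lies, and where that stands among the steps of its class.

The bond to be made is C8-C6, which joins the two methylene ends of the open chain. No bond has to be broken outright. C8-C5 drops to a single bond, and C4-C6 drops to a single bond. The reactant `CO[C:4]([C+:1](C(C)(C)C)[CH:5]=[CH2:8])=[CH2:6]` is an open cation whose five-carbon chain runs C6, C4, C1, C5, C8. The product `CO[C:4]1=[C:1](C(C)(C)C)[CH+:5][CH2:8][CH2:6]1` is a five-membered ring. The step drawn here, read from left to right, is a 4 pi electrocyclic ring closure of a pentadienyl cation.

In the reactant the formal positive charge stands on C1, the middle carbon of the chain, and C1 carries a tert-butyl group. On one side of C1 stands C4, which carries a methoxy group and is double-bonded to the methylene carbon C6. On the other side stands C5, which carries one hydrogen and is double-bonded to the methylene carbon C8. The two double bonds of the reactant thus lie on either side of the cationic carbon, and the two chain ends that have to meet, C6 and C8, each carry two hydrogens and no other group. The methoxy group sits next to the end C6, on C4. The tert-butyl group sits on C1, two bonds away from each chain end.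

In the product the ring runs C4, C1, C5, C8, C6 and back to C4, and C8-C6 is the new bond that closes it. The methoxy group is still on C4 and the tert-butyl group is still on C1, and the ring double bond is drawn between these two substituted carbons. The formal positive charge is drawn on C5, which still carries its one hydrogen and stands next to the carbon with the tert-butyl group. C6 and C8 are now ring methylene carbons, bonded to each other.

How far a bond has come means the share that it has made of its change in Wiberg bond order between the path's two ends; energies are electronic, at B3LYP-D3(BJ)/def2-SVP, in the gas phase, counted from the minimum at the reactant end of the path. The step has a barrier of 3.0 kcal/mol and a reaction energy of -41.7 kcal/mol. The saddle point has C8-C6 at 2.45 Å (bond order 0.30). The forming bond has come 22% of its way at the saddle point; the 55 steps of its class computed alike show a median of 29%, eight of ten between 20% and 44%: this step lies inside that span. Up to a reaction energy of -19.9 kcal/mol, their median, these steps make up the more downhill half, with saddle points at a median of 26%; the other half at 40%: in this class the bonds have come less far at the saddle points of the more downhill steps; this step is of the more downhill half. Over 116 classes computed alike the classes' saddle points lie at a median of 27% in the most downhill third of the classes, by their median reaction energies (-107.7 kcal/mol to -31.9 kcal/mol), of 40% in the middle third and of 51% in the third at the uphill end (-6.0 kcal/mol to +37.8 kcal/mol); this step's class, at -19.9 kcal/mol, stands in the middle third; for related steps textbooks know this direction, the more downhill the earlier the saddle point, as the Hammond postulate. In this step's class the bonds have come within 15 points of the class's median in eight of ten or more of the steps: so much to allow for on a next step of the class; less far the more downhill that next step is.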